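The bonds at stake in `CC(C)C[c:7]1[n:4][n:2][n:9](-c2ccccc2)[n:6]1>>CC(C)C[C:7]#[N+:6][N-:9]c1ccccc1.[N:4]#[N:2]` are four: C7-N4 and N9-N2 break, and C7-N6 and N2-N4 stay in place with a new bond order. The step drawn here, read from left to right, is a loss of dinitrogen from a 2,5-disubstituted tetrazole to a nitrile imine. The reactant, `CC(C)C[c:7]1[n:4][n:2][n:9](-c2ccccc2)[n:6]1`, is a neutral five-membered ring of one carbon and four nitrogen atoms, linked in the sequence C7, N4, N2, N9, N6 and back to C7. Two ring atoms carry substituents. C7 bears an isobutyl group through its methylene carbon, and N9 bears a phenyl group through a carbon-nitrogen bond. N2, N4 and N6 carry no substituent, and each is bonded to its two ring neighbours alone. C7 and N9 are not neighbours: N6 stands between them on one side of the ring, and the adjacent pair N4 and N2 stands between them on the other. Breaking C7-N4 and N9-N2 opens the ring at two places and divides it into two fragments. One fragment holds N4 and N2 and carries no substituent. The other holds C7, N6 and N9 and carries both substituents. The remaining ring bond, joining N6 and N9, is kept, no bond inside the isobutyl or phenyl group changes, and no hydrogen atom changes its place. The first fragment is dinitrogen, `[N:4]#[N:2]`, with a triple bond between N2 and N4. The second is the open chain `CC(C)C[C:7]#[N+:6][N-:9]c1ccccc1`: C7 now bears a triple bond to N6, N6 bears a formal positive charge, and N9 bears a formal negative charge. In this class one molecule passes through the saddle point; level, geometries and harmonic frequencies: B3LYP-D3(BJ)/def2-SVP, gas phase; both barriers count from the reactant at its lowest located minimum. Added here is the change in zero-point energy, the energy that a molecule's vibrations keep even at absolute zero. 38.5 kcal/mol in electronic energy, 34.9 kcal/mol with zero-point energy: a correction of -3.6 kcal/mol. In the 197 reactions counted for this class the median correction is -3.7 kcal/mol, four in five from -3.9 kcal/mol to -3.6 kcal/mol. A margin of 0.2 kcal/mol around the electronic barrier less 3.7 kcal/mol took in at least four in five of these reactions: keep it for a further reaction. For this reaction the median correction gives 34.8 kcal/mol, the computed barrier 34.9 kcal/mol: a gap of 0.1 kcal/mol, inside the margin.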